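Next to the amide of `n1cc[c:3](cc1)[NH:4][C:1]([C@]1([O:5]c2c(CC1)c(C)c(O)c(C)c2C)C)=[O:2]` (case A) stand a pyridine ring, joined to N4 through C3 with its ring nitrogen opposite that carbon, and a quaternary ring carbon, bonded to C1, that carries a methyl group and the ring oxygen O5 of a six-membered ring fused to benzene. In `c1c(cnc(NC(=O)CSc2s[c:9]([NH:7][C:12]([CH2:10]Cl)=[O:8])[n:11]n2)c1)Br` (case B) the same places go to a five-membered thiadiazole ring, joined to N7 through C9, and a chloromethyl carbon, C10, bonded to C12. Each shows a turn about the carbon-nitrogen bond of an N-aryl amide. At the moving part the drawings share a good deal: a carbonyl carbon with its oxygen, a nitrogen holding one hydrogen, an aromatic ring on that nitrogen, and a saturated carbon on the far side of the carbonyl. OrbMol v2 (a neural network potential) gave both geometries and energies. They part in what those neighbours hold: the saturated carbon of case A bears an oxygen within its ring, that of case B a chlorine and hydrogens, and the ring on N7 places N11 and a sulfur on either side of C9, where the ring on N4 places aromatic carbons on either side of C3.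

Case A comes first. C3 and H4 of case A trade places: C3 is on the side of O2 at the start, H4 at the end. C1-N4 of case A reads 1.44 Å at the transition state, against 1.36 Å at the start and 1.37 Å at the end. The group joined through N4-C3 of case A turns as well. The pair to follow here is the amide hydrogen and the oxygen held in the ring. At the saddle point the contact H4···O5 of case A comes to 2.9 Å; it is 2.1 Å at the start and 3.8 Å at the end. Barriers start from the first minimum, as gas-phase electronic energy. Passage across this turn costs a 16.6 kcal/mol barrier for case A. Each barrier comes from one starting conformer only. The second minimum of case A sits 7.0 kcal/mol above the first. OrbMol v2 mimics ωB97M-V/def2-TZVPD.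

Case B makes the same turn about its own amide bond, with the thiadiazole in place of the pyridine. At the start C9 of case B stands on the side of O8, and at the end H7 does. The dihedral angle O8-C12-N7-H7 of case B goes from about 175° at the start to 64° in the transition structure and to about -5° at the end. The torsion angle O8-C12-N7-C9 of case B goes from about 10° at the start to -69° at the transition state and to about -160° at the end. At the saddle point C9 and H7 of case B straddle the carbonyl plane and lean toward O8. At the start C12-N7 of case B is 1.36 Å, at the transition state 1.45 Å, at the end 1.39 Å. At the start the angle sum at N7 of case B is 358°, at the saddle point about 345°, at the end 356°. C12-C10 of case B stays at 1.51 Å throughout. At the start the tilt about C9-N7, counted from flat, of case B is about 10°, at the saddle point about 30°, at the end about 40°. C12-C10 of case B turns as well on the way. Its path passes over a saddle point 22.7 kcal/mol above the start for case B and asks 14.9 kcal/mol for the reverse step of case B. The second minimum of case B sits 7.8 kcal/mol above the first. Each molecule has one located saddle point here, and others may exist.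

Set side by side, the amides can now be weighed at their saddle points. Which amide pays the heavier toll for its turn? The barrier of case B is 6.1 kcal/mol higher than that of case A. The fused benzene ring of case A bears methyl groups and a hydroxyl group, and the thiadiazole of case B bears, through a sulfur link, a second amide ending in a bromopyridine ring. The molecules differ in more than the groups next to the axis.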